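A: Begin with what the forecaster could see: the structures, the bonds that change, the level and the medium. It saw no number of the calculation.

B: Then draw me what it saw.

A: `C(=O)([C:4]([C@H]1CC2[C@@H](CC(=O)C=2C)[C@H](CC1)C)=[CH2:7])OCc1cn(Cc2ccc(F)cc2)nn1.C[N:3]([CH2:5])C>>C1[C@H]([C:4](C(=O)OCc2cn(Cc3ccc(cc3)F)nn2)[CH2:7][CH2:5][N:3](C)C)CC[C@@H]([C@H]2C1=C(C)C(C2)=O)C`

B: And the name of the step?

A: The change drawn is an addition of a carbon radical to the unsubstituted end of an alkene that bears a carbonyl group.

B: Which atoms should I watch?

A: C7 is the methylene end of the alkene, and C4 carries the ester group and a ring carbon. The ester oxygen leads through a methylene group to a triazole ring, which bears a fluorobenzyl group. In the dimethylaminomethyl radical, C5 is the radical carbon, bonded to N3, and N3 carries two methyl groups. C7-C5 forms and C7-C4 falls to a single bond. The product has its unpaired electron on C4.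

B: What did the forecaster make of those structures?

A: The forecaster reasoned that the nitrogen lone pair would make C5 strongly nucleophilic. It thought the ester group should polarise the alkene toward C7, and that this polar match should be very favourable.

B: What did it picture for the transition state?

A: The forecaster argued that trading a pi bond for a carbon-carbon sigma bond should release much energy. It concluded that the transition state should be early, with a long forming bond.

B: And what barrier did it allow for?

A: The forecaster assumed that the large substrate would bind the radical through weak contacts. It expected some of that binding to persist at the transition state, so the climb from the bound partners should remain a net cost.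

B: What stands behind the numbers?

A: The origin of structures and energies is a neural network potential named OrbMol v2. On the conventions, the measure is gas-phase electronic energy, from the two partners' complex.

B: How high is the step?

A: The computation yields a 2.3 kcal/mol barrier. The blind forecast of 6.0 kcal/mol for the barrier lay 3.7 kcal/mol too high. The barrier is counted from a single conformer and arrangement of the partners, and a lower one is not ruled out.

B: And the energy of the whole step?

A: The step has a -21.4 kcal/mol reaction energy between the path's two minima.

B: Now the geometry. What of C7-C4?

A: The optimised structures have C7-C4 measuring 1.33 Å in the path's first minimum, a C7-C4 distance of 1.36 Å at the transition state and a C7-C4 distance of 1.48 Å at the path's end.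

B: And N3-C5, beside the radical carbon?

A: Here the three pictures give N3-C5 measuring 1.37 Å at the reactant end of the path, an N3-C5 distance of 1.36 Å at the saddle and an N3-C5 distance of 1.44 Å in the path's last minimum.

B: That leaves the new bond.

A: The computed geometries give C7-C5 at 1.56 Å at the product end and a C7-C5 distance of 2.39 Å at the saddle. The forecast of 2.35 Å for C7-C5 ended up 0.04 Å too short. The potential was fitted to ωB97M-V/def2-TZVPD.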